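How does the barrier of this azide cycloaddition respond when the methyl group on the alkene is replaced by a methoxy group?

Let us begin with the drawing, before any energy comes in. The methyl member is `COC(=O)[N:2]=[N+:3]=[N-:8].C[CH:7]=[CH2:1]>>COC(=O)[N:2]1[N:3]=[N:8][C@H:7](C)[CH2:1]1`. The azide `COC(=O)[N:2]=[N+:3]=[N-:8]` carries the ester group on N2, one of the atoms where a new bond forms. Its other end, N8, is the terminal nitrogen, and N3 stands between them. The alkene `[CH2:1]=[CH:7]C` has a bare methylene end, C1, and a substituted end, C7, which bears the methyl group. Two bonds form, N2-C1 and N8-C7, and they close a ring of five atoms. In the methoxy member the azide stays as it is and the alkene is `[CH2:1]=[CH:7]OC`. The one change stands on C7, directly on a reacting atom: oxygen is attached there in the methoxy member, carbon in the methyl member.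

What might one expect from these structures alone? The forecaster reasoned that the ester group would make the azide the electron-poor partner. It expected the alkene's filled orbital to feed into the azide's empty one. The forecaster argued that the oxygen lone pair of a methoxy group should raise that filled orbital strongly. It reasoned that a methyl group would do much less. The forecaster concluded that the methoxy member would have the clearly lower barrier. It guessed a size for that gap as well.

The setting, unless another is named: electronic energy, ωB97M-V/def2-TZVP//B3LYP-D3(BJ)/def2-SVP, the gas phase, with a barrier measured from the separated molecules. The blind forecast that the methoxy member would have the lower barrier does not hold: the barrier in electronic energy above the separated molecules at ωB97M-V/def2-TZVP//B3LYP-D3(BJ)/def2-SVP in the gas phase for the methoxy member, 25.3 kcal/mol, is higher than that for the methyl member, 21.1 kcal/mol. In the calculation, the barrier in electronic energy above the separated molecules at ωB97M-V/def2-TZVP//B3LYP-D3(BJ)/def2-SVP in the gas phase of the methoxy member lies 4.2 kcal/mol above that of the methyl member. The blind forecast of 4.0 kcal/mol for the gap by which the methoxy member would lie below the other, both barriers taken in electronic energy above the separated molecules at ωB97M-V/def2-TZVP//B3LYP-D3(BJ)/def2-SVP in the gas phase, came out 8.2 kcal/mol too large.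

Now look at the two transition states, one forming bond at a time. The varied group stands on C7. The bond to ask about next is N8-C7, at that carbon. Here N8-C7 at the transition state of the methyl member, 2.15 Å, is shorter than that bond at the transition state of the methoxy member, 2.20 Å. Then comes N2-C1, at the bare methylene end: N2-C1 at the transition state of the methyl member, 2.17 Å, is longer than that bond at the transition state of the methoxy member, 2.11 Å. Now set each member's two bonds side by side. Within the methyl member, N2-C1 at the transition state of the methyl member, 2.17 Å, and N8-C7, 2.15 Å, are about the same. Within the methoxy member, N2-C1 at the transition state of the methoxy member, 2.11 Å, is shorter than N8-C7, 2.20 Å.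

Lengths are one measure, and bond orders are another. Bond orders are Wiberg bond orders in the IAO basis, at B3LYP-D3(BJ)/def2-SVP. How far have the forming bonds come at the saddle point? The mean share of their change in bond order that the two forming bonds have made at the transition state of the methyl member, 34%, and that at the transition state of the methoxy member, 35%, are about the same. As for the place on the path, the transition state is early in both members. How evenly do the two bonds change? The synchronicity at the transition state of the methoxy member, 1.00, is larger than that at the transition state of the methyl member, 0.94.

The step ends at the ring product, `COC(=O)N1C[C@@H](C)N=N1` for the methyl member and `COC(=O)N1C[C@H](OC)N=N1` for the methoxy member. The reaction energy in electronic energy between the separate, relaxed molecules of the two sides at ωB97M-V/def2-TZVP//B3LYP-D3(BJ)/def2-SVP in the gas phase for the methoxy member, -29.2 kcal/mol, is higher than that for the methyl member, -32.2 kcal/mol. A last pair of barriers remains for you to set beside the first: the barrier in electronic energy above the separated molecules at B3LYP-D3(BJ)/def2-SVP in the gas phase for the methoxy member, 17.4 kcal/mol, is higher than that for the methyl member, 13.9 kcal/mol.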